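`Br/[CH:8]=[CH:1]/[CH:5]=[CH2:3].N#C[C:6](C#N)=[CH2:4]`

A single group separates these two reactions: the substituent on C8 of the diene is a bromo group in one member and a methyl group in the other. The bromo member is drawn as `Br/[CH:8]=[CH:1]/[CH:5]=[CH2:3].N#C[C:6](C#N)=[CH2:4]>>N#C[C:6]1(C#N)[CH2:3][CH:5]=[CH:1][C@H:8](Br)[CH2:4]1`, and the methyl member as `C/[CH:8]=[CH:1]/[CH:5]=[CH2:3].N#C[C:6](C#N)=[CH2:4]>>C[C@H:8]1[CH:1]=[CH:5][CH2:3][C:6](C#N)(C#N)[CH2:4]1`. The partner in both is `[CH2:4]=[C:6](C#N)C#N`. Two bonds form, C3-C6 and C8-C4, and a six-membered ring closes. In the same step C3-C5 drops to a single bond, C1-C8 drops to a single bond, C6-C4 drops to a single bond, and C5-C1 rises to a double bond.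

The varied group stands directly on a reacting atom. C8, the atom that bears it, is an end of the new bond C8-C4; C3, at the other terminus of the diene, carries no substituent and becomes an end of the new bond C3-C6. How high is the barrier with each group? How long is each forming bond at the transition state? Where does each reaction end?

For the energies that come next, unless something else is named, an energy here is an electronic energy at ωB97M-V/def2-TZVP on geometries from B3LYP-D3(BJ)/def2-SVP in the gas phase and a barrier is counted from the separated molecules. As for the barrier, going from the methyl member to the bromo member raises the barrier in electronic energy above the separated molecules at ωB97M-V/def2-TZVP//B3LYP-D3(BJ)/def2-SVP in the gas phase by 1.7 kcal/mol, from 13.9 kcal/mol to 15.6 kcal/mol.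

The transition states come next, and the bond to take up at the start is the one that ends on the substituted carbon. Bond orders are Wiberg bond orders in the IAO basis, at B3LYP-D3(BJ)/def2-SVP. Each member has C8-C4 and C3-C6 to measure. C8-C4 at the transition state of the bromo member, 2.04 Å, is shorter than C3-C6, 2.53 Å. Beside it stands the other saddle point: C3-C6 at the transition state of the methyl member, 2.56 Å, is longer than C8-C4, 2.03 Å. Which of the two new bonds has come further in each structure? C8-C4 is further along than C3-C6 at the transition state of the bromo member, and C8-C4 is further along than C3-C6 at the transition state of the methyl member. Set side by side, the two members are about the same in the C3-C6 distance, the C8-C4 distance, the mean share of their change in bond order that the two forming bonds have made and the synchronicity, all at the transition state. On the path as a whole, the transition state is early in both members.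

Now the end of the path. The reaction energy in electronic energy between the separate, relaxed molecules of the two sides at ωB97M-V/def2-TZVP//B3LYP-D3(BJ)/def2-SVP in the gas phase for the methyl member, -46.4 kcal/mol, and that for the bromo member, -47.3 kcal/mol, are about the same. A second pair of barriers stands beside the first: the barrier in electronic energy above the separated molecules at B3LYP-D3(BJ)/def2-SVP in the gas phase for the bromo member, 9.3 kcal/mol, is higher than that for the methyl member, 7.8 kcal/mol.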